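Bonds to make and break, for `C[C:5](O)=[O:7].C[CH2:8][N:6]=O>>C[C:5](O)([O:7][CH2:8]C)[N:6]=O`: N6-C5 and C8-O7 form, C8-N6 breaks. By its class are meant the steps of two public data sets, computed anew, that share its pattern of bonds formed, broken and changed in order between the same elements.

Now the partners, one at a time. The first is `C[C:5](=[O:7])O`, acetic acid. C5 is its carboxyl carbon, and it bears a methyl group, a hydroxyl group and the doubly bonded O7. The second is `C[CH2:8][N:6]=O`, nitrosoethane. C8 is the methylene carbon of its ethyl group, bearing a methyl group and two hydrogens, and it is bonded to N6. N6 is the nitrogen of the nitroso group and has its own doubly bonded oxygen. Both partners are neutral, with no formal charge drawn anywhere.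

What has to happen: the ethyl group leaves N6 and ends up on O7, and N6 ends up on C5. C5-O7 drops to a single bond. Note that no hydrogen moves in this step: the hydroxyl group stays on C5 with its hydrogen, and the nitrogen-oxygen double bond is drawn on both sides. Nothing is split off either, so every atom of the two partners ends up in one molecule. At the saddle point, the reacting atoms C5, O7, C8 and N6 form a ring of four atoms.

The product is `C[CH2:8][O:7][C:5](C)(O)[N:6]=O`. New in it are the N6-C5 and C8-O7 bonds. C5 now has four single bonds, to the methyl group, the hydroxyl group, the ethoxy oxygen O7 and the nitroso nitrogen N6.

Counted from the separated molecules: electronic energies, gas phase, geometries from B3LYP-D3(BJ)/def2-SVP throughout. The barrier of this step: 65.9 kcal/mol at M06-2X/def2-TZVP; 64.5 kcal/mol at ωB97M-V/def2-TZVP; the move, -1.4 kcal/mol. Over 121 steps of the class, computed alike, that change has a median of -1.0 kcal/mol; its middle eight tenths run from -2.4 kcal/mol to -0.1 kcal/mol: this step lies inside that span. Add the class's median to a barrier at M06-2X/def2-TZVP: in eight of ten or more of these steps the sum lay within 1.4 kcal/mol of the barrier at ωB97M-V/def2-TZVP; on a next step of the class allow for as much. This step's own sum, 64.9 kcal/mol, misses its barrier at ωB97M-V/def2-TZVP by 0.4 kcal/mol: within the allowance; without the median added the miss is 1.4 kcal/mol; this step is one of the 121 steps counted.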